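`C[C@@H](CN[C:2](=O)[C:6]1([c:5]2ccc(cc2)Cl)[CH2:4][CH2:1][O:8][CH2:3][CH2:7]1)n1nc(c(c1C)C)C`

The part that moves is the saturated ring C4-C1-O8-C3-C7-C6, with the oxygen O8 straight across from the fully substituted carbon C6: `C[C@@H](CN[C:2](=O)[C:6]1([c:5]2ccc(cc2)Cl)[CH2:4][CH2:1][O:8][CH2:3][CH2:7]1)n1nc(c(c1C)C)C`. The step is a tetrahydropyran ring leaving its chair. C4 and C7 flank C6, C1 and C3 flank O8, and all of these are plain methylene carbons, bare of substituents. Everything of interest hangs from C6. It carries C2, the amide carbonyl carbon, whose nitrogen leads through a branched chain with one stereocentre to a pyrazole bearing methyl groups. It also carries C5, the ring carbon of a phenyl group with chlorine at the opposite end. The neural network potential OrbMol v2 supplied geometries and energies. Looking at the drawing, I have a few questions about the ring. Which of the two groups on C6 points out of the ring and which points along it, in the chair we begin from? What shape does the ring take when it leaves that chair, and how deep is its pucker at each point? What does the crossing cost, and where does the ring land? C2 on C6 is axial and C5 on C6 is equatorial in the starting chair. The path starts from this chair, which need not be the lower one. The ring sets out as a chair and ends as a twist-boat. In the chair the total pucker of the ring is 0.57 Å, at the top 0.57 Å, in the twist-boat 0.78 Å. Numbers mean gas-phase electronic energy, counted from the starting minimum, save where noted. The ring crosses a saddle point 10.2 kcal/mol above the start in electronic energy. The barrier comes from one initial conformer. Alongside it stands 9.9 kcal/mol as the free energy of activation at 298 K (Grimme's treatment of low modes). The potential imitates ωB97M-V in def2-TZVPD. The second minimum sits 5.7 kcal/mol above the first in electronic energy. The free energy of the step at 298 K comes to 5.3 kcal/mol. The twist-boat then faces 4.5 kcal/mol in electronic energy for the reverse step. This is the first leg of a ring inversion; the way on to the other chair was not computed.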